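Student: how high is the barrier when the aminomethyl carbon of `C/C(=C\N)C(=O)CN` moves from the carbonyl carbon to the alkene carbon, and what does the transition state look like?

Let me begin with what the forecaster could see, and what stayed hidden. It had the two drawn structures, the list of bonds that change, the level and the medium. It had no energy, no length and no bond order from the calculation. So let us read the same drawings ourselves. Written with labels, the step is `C/[C:1]([C:5](=O)[CH2:6]N)=[CH:2]\N>>C[C:1](=[C:5]=O)[CH:2](N)[CH2:6]N`. In the reactant C6 is the methylene carbon that carries an amino group, and it is bonded to the carbonyl carbon C5. C5 is bonded to C1, which bears a methyl group and is drawn with a double bond to C2. C2 carries the other amino group. In the product `C[C:1](=[C:5]=O)[CH:2](N)[CH2:6]N` the methylene carbon sits on C2. C6-C2 forms and C6-C5 breaks. C5-C1 rises to a double bond, and C1-C2 drops to a single bond. The reacting atoms C6, C5, C1 and C2 make a ring of four atoms at the transition state.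

Now the forecast. The forecaster pictured the migrating carbon bridging C5 and C2 at once. It reasoned that a neutral closed-shell molecule offers no good orbital pathway for a thermal shift of an alkyl group, which is mistaken as a general rule: some such shifts do have one, though the kind drawn here is usually difficult. The forecaster argued that the conjugation between the amino group on C2 and the carbonyl group would be destroyed on the way to the product. It thought that the amino group on C6 could give the bridged centre no real help (probably a mistake, since a nitrogen lone pair can stabilise an adjacent electron-poor or radical-like carbon), and that the amino group on C2 might help only slightly. The barrier was therefore expected to be very high. The forecaster judged the product to be costly in energy, so the transition state should come late. The new bond to C2 was expected to be already fairly short there, while the bond to C5 should be stretched beyond a normal single bond but not yet severed.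

Turn to the computed geometry. The bond that is to be given up starts with C6-C5 at 1.54 Å at the reactant end of the path, and the optimised saddle point has C6-C5 at 2.11 Å at the transition state. The forecast of 2.05 Å for C6-C5 came out 0.06 Å too short, which counts as a hit. The other side of the bridge comes next: the same structure shows C6-C2 at 2.19 Å, on the way to C6-C2 at 1.54 Å at the product end of the path. For this distance, the blind forecast of 1.85 Å for C6-C2 at the transition state came out 0.34 Å too short. The saddle point carries a single imaginary frequency of 617i cm-1, and in that motion C6-C5 makes up 66% of the stretching of the two forming and breaking bonds in the imaginary mode.

Before asking how far the bonds have come, a word on terms: by bond order is meant the Wiberg bond order in the IAO basis, by charge the IAO charge, at B3LYP-D3(BJ)/def2-SVP. At the saddle point the calculation finds a C6-C5 bond order of 0.38 at the transition state and a C6-C2 bond order of 0.36. The two bonds of the backbone have a C5-C1 bond order of 1.50 and a C1-C2 bond order of 1.10. Measured as progress, the two forming and breaking bonds have made 48% of their change in bond order on average. As to where the saddle point lies on the path, the blind forecast that the transition state would be late does not hold: this is a central transition state. In addition, along the path the bonds change in one stage.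

That leaves your question about the height. One convention to begin with: energies are given in electronic energy at ωB97M-V/def2-TZVP//B3LYP-D3(BJ)/def2-SVP in the gas phase, unless something else is named, and a barrier is counted from the minimum at the reactant end of the path. The two ends of the path are separated by a 14.4 kcal/mol reaction energy in electronic energy between the minima at the two ends of the path at ωB97M-V/def2-TZVP//B3LYP-D3(BJ)/def2-SVP in the gas phase. The geometry level itself yields a barrier of 71.3 kcal/mol in electronic energy above the minimum at the reactant end of the path at B3LYP-D3(BJ)/def2-SVP in the gas phase. A second functional on the same geometries yields a barrier of 74.1 kcal/mol in electronic energy above the minimum at the reactant end of the path at M06-2X/def2-TZVP//B3LYP-D3(BJ)/def2-SVP in the gas phase. The climb that answers you is a barrier of 73.5 kcal/mol in electronic energy above the minimum at the reactant end of the path at ωB97M-V/def2-TZVP//B3LYP-D3(BJ)/def2-SVP in the gas phase. The blind forecast of 55.0 kcal/mol for the barrier in electronic energy above the minimum at the reactant end of the path at ωB97M-V/def2-TZVP//B3LYP-D3(BJ)/def2-SVP in the gas phase came out 18.5 kcal/mol too low.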